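`C[C:1]1=[C:5](N)[N:4](C)[C:6](=O)C1`

The ring of atoms in which the bonds change, four of them at the saddle point, is made of C1, C5, N4 and C6 in this reaction: `C[C:1]1=[C:5](N)[N:4](C)[C:6](=O)C1>>C[C:1]1(/[C:5](N)=[N:4]/C)C[C:6]1=O`. The bonds that change in this step: a carbon-carbon bond forms, a carbon-nitrogen bond breaks, a carbon-nitrogen single bond becomes a double bond and a carbon-carbon double bond becomes a single bond; the members of its class, steps that start from one molecule, drawn from two public data sets and recomputed here, share this pattern. In the steps of one class the same bonds change and the same ones share an atom; the members have at most 10 non-hydrogen atoms. The reactant is a cyclic amide whose five-membered ring holds C1, C5, N4, C6 and one methylene carbon. C1 carries a methyl group and is joined by a double bond to C5, which carries an amino group. N4 carries a methyl group and links C5 to C6, the carbonyl carbon of the amide. The methylene carbon stands between C6 and C1. In this step the amide bond N4-C6 breaks and the new bond C6-C1 forms. C5-C1 drops to a single bond, and N4-C5 rises to a double bond. New in the product is a three-membered ring of C1, C6 and the methylene carbon, a ketone with its carbonyl group at C6. C1 now bears four single bonds, to its methyl group, the methylene carbon, C6 and C5. C5 now bears the amino group and a double bond to N4, and N4 is bonded to C5 and its methyl group alone. The two barriers are taken from the minimum at the reactant end of the path; one level serves throughout, B3LYP-D3(BJ)/def2-SVP in the gas phase, for geometries and harmonic frequencies too; in this class one molecule passes through the saddle point. No vibration is ever at rest; what all of them keep at absolute zero is the zero-point energy, and its change enters the barrier. -2.9 kcal/mol: that is the correction of this step, whose barrier is 66.1 kcal/mol in electronic energy and 63.2 kcal/mol with zero-point energy. 194 steps counted for the class: a median correction of -2.3 kcal/mol, four in five between -3.1 kcal/mol and -1.6 kcal/mol; this step's correction lies inside that range. To estimate a further step of this class, take 2.3 kcal/mol off its electronic barrier and expect to be within 0.8 kcal/mol, as for at least four in five counted steps. Checked on this step itself: 63.8 kcal/mol from the rule, 63.2 kcal/mol from the calculation, a distance of 0.6 kcal/mol, inside the margin.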